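`CC(C)/[CH:5]=[S+:2]/[O-:6].C[C:4]#[C:1]Br>>CC(C)[C@@H:5]1[S:2][O:6][C:4](C)=[C:1]1Br`

`COc1cccc(/[CH:5]=[S+:2]/[O-:6])c1.C[C:4]#[C:1]Br>>COc1cccc([C@@H:5]2[S:2][O:6][C:4](C)=[C:1]2Br)c1`

As drawn, from left to right, either reaction is a 1,3-dipolar cycloaddition of a sulfine (a thiocarbonyl oxide) to an alkyne.

The single change between the two structures is the group on C5: the isopropyl member has an isopropyl group there, joined through its central carbon, and the 3-methoxyphenyl member has a benzene ring joined through one ring carbon, with a methoxy group on the ring meta to that carbon. In each member C5 also carries one hydrogen and is double-bonded to S2, and S2 is bonded to O6; S2 bears the formal positive charge and O6 the formal negative charge, and C5, S2 and O6 make up the three-atom unit of the sulfine. The alkyne is identical in both members: C1 and C4 are joined by a triple bond, C1 bears a bromine atom and C4 a methyl group. In both reactions two bonds form, C5-C1 and O6-C4, and none breaks as drawn. C5-S2 is a double bond in the sulfine and a single bond in the product; C1-C4 is a triple bond in the alkyne and a double bond in the product. The changed group stands directly on C5, an atom that gains a bond. Each product is a neutral five-membered ring of C5, S2, O6, C4 and C1, with bromine on C1, methyl on C4, and a hydrogen and the isopropyl or 3-methoxyphenyl group on C5.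

Gaps of 1.0 kcal/mol or less are left uncalled; the kind of energy and the level stay the same throughout: electronic energy, at B3LYP-D3(BJ)/def2-SVP; for either member a barrier is the height above the separated molecules; no structure is optimised anew in the solvent model: the geometries are the gas-phase ones. In the gas phase, the isopropyl member has a barrier of 9.5 kcal/mol and the 3-methoxyphenyl member one of 8.4 kcal/mol, a gap of 1.1 kcal/mol with the 3-methoxyphenyl member as the lower. The isopropyl member comes to a barrier of 11.3 kcal/mol in a conductor-like polarizable continuum model of toluene, the 3-methoxyphenyl member to one of 10.1 kcal/mol; the 3-methoxyphenyl member's is the lower by 1.2 kcal/mol. Set against the gas phase, the conductor-like model of toluene moves the isopropyl member's barrier by +1.8 kcal/mol and the 3-methoxyphenyl member's by +1.7 kcal/mol; with its sign, as the 3-methoxyphenyl member's barrier less the isopropyl member's, the gap reads -1.1 kcal/mol and then -1.2 kcal/mol: a move of 0.1 kcal/mol. For the 613 pairs counted in this class, which 496 reactions make up, a gap moves by 0.2 kcal/mol in the median where a barrier moves by 1.7 kcal/mol (sizes alone), and by 0.5 kcal/mol or less in eight pairs of ten; the order that is called in the gas phase, in 310 pairs, stands in the conductor-like model of toluene in 271, is turned round in none and is too close to call in 39; this pair is among those counted. For a further pair of this class, what the gap is in the gas phase serves as the estimate in the conductor-like model of toluene, and eight of ten stay within 0.5 kcal/mol of that; a single barrier is another matter: its median move, 1.7 kcal/mol, is at least twice the gap's, 0.2 kcal/mol; the 0.5 kcal/mol comes from the spread of the gaps' moves and says nothing of the error of the continuum model. For this pair the gap's move is 0.1 kcal/mol: within the 0.5 kcal/mol that covers eight cases of ten; the order of the two holds, with the 3-methoxyphenyl member the lower in the gas phase as in the conductor-like model of toluene.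

How often such an estimate holds was counted on some computed cases of the class; for further cases it may hold less often.

Oxidised sulfur needs a larger basis than def2-SVP. Outside that comparison, on the same geometries, the more reliable ωB97M-V/def2-TZVP gives gas-phase barriers of 20.1 kcal/mol for the isopropyl member and 17.9 kcal/mol for the 3-methoxyphenyl member.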